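For a ketene and an alkyne like these, how far apart can two barriers of one saddle point stand?

Let us start with what sits on the reacting atoms in the reaction as drawn: `C[C:5](C)=[C:6]=O.Cl[C:8]#[CH:4]>>C[C:5]1(C)[C:6](=O)[CH:4]=[C:8]1Cl`. The step drawn here, read from left to right, is a [2+2] cycloaddition of a ketene with an alkyne to a cyclobutenone.

The ketene carries two methyl groups on C5, and C5 bears no hydrogen. Its other reacting atom, C6, stands between C5 and the oxygen, with a double bond to each, so the molecule holds a chain of two double bonds with C6 in the middle. C6 bears no further group. The alkyne has two carbons, C4 and C8, joined by a triple bond. C4 bears a hydrogen and C8 bears a chlorine atom, so the two ends of the alkyne differ. Both molecules are neutral, and neither holds a ring. Every atom of the ketene and of the alkyne stands in the product, and no small molecule leaves.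

The labels tell us which end meets which. C5, the carbon with the two methyl groups, is joined to C8, the carbon with the chlorine: C5-C8 forms. C6, the carbon with the oxygen, is joined to C4, the carbon with the hydrogen: C6-C4 forms. Those are the two new bonds, and no drawn bond breaks. C5-C6 drops to a single bond. C4-C8, a triple bond as drawn in the alkyne, stands as a double bond in the product.

What is new in the product is a four-membered carbon ring: C5 now bears its two methyl groups and two ring bonds, C6 is a ring carbonyl carbon, and C4 and C8 are the two ends of the ring double bond, with the hydrogen on C4 and the chlorine on C8.

Both barriers count from the separated molecules, at B3LYP-D3(BJ)/def2-SVP, with geometries and harmonic frequencies of that level, as ideal gases at 298.15 K and 1 atm each; in this class two molecules meet at the saddle point. A Gibbs free energy of activation adds to the electronic barrier the changes in zero-point energy, thermal enthalpy and, times minus the temperature, entropy. The barrier goes from 21.0 kcal/mol in electronic energy to 31.2 kcal/mol in free energy: by +10.2 kcal/mol. Two molecules become one unit at the saddle point, so free motion turns into vibration: the entropy term alone comes to +10.7 kcal/mol. 70 reactions counted for the class: a median correction of +11.9 kcal/mol, four in five between +10.2 kcal/mol and +13.6 kcal/mol; here it lies at the lower end of that range. Adding 11.9 kcal/mol to the electronic barrier of each of these reactions gave the one in free energy to within 1.7 kcal/mol in at least four cases in five: the margin to keep. Here: 21.0 kcal/mol plus 11.9 kcal/mol makes 32.9 kcal/mol, against 31.2 kcal/mol computed: 1.7 kcal/mol apart, inside the margin. With the geometries unchanged, a better level, ωB97M-V/def2-TZVP, gives this step an electronic barrier of 29.7 kcal/mol.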